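Look at what sits on the reacting atoms, and start with the reaction as drawn: `C[c:4]1[n:6][n:2][cH:3][n:9][n:7]1.C/[CH:8]=[CH:11]/C>>C[C@@:4]12[N:6]=[N:2][C@@H:3]([N:9]=[N:7]1)[C@@H:11](C)[C@@H:8]2C`. On the left you have a six-membered ring of two carbons and four nitrogens. C4 carries a methyl group, and C3 carries a hydrogen. Each of these ring carbons has two nitrogens beside it: N6 and N7 next to C4, N2 and N9 next to C3. Now the partner. C8 and C11 each carry one methyl group and one hydrogen.

What has to change? Two bonds form, C4-C8 and C3-C11. C8-C11 drops to a single bond. C4-N7, C4-N6, N9-C3 and N2-C3 each drop to a single bond. N7-N9 rises to a double bond, and N6-N2 rises to a double bond too. In the product, three bridges of two atoms each join C4 and C3: N6-N2, N7-N9 and C8-C11.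

As drawn, from left to right, this step is a Diels-Alder reaction of an azine with an alkene.

So how high is the barrier? And what do you mean when you say "the barrier"? Keep in mind that a barrier is a difference between two energies: the saddle point and a chosen starting point. Change either of them, or change how the energies are obtained, and you have another number for one and the same saddle point. What follows is electronic energy at ωB97M-V/def2-TZVP on geometries from B3LYP-D3(BJ)/def2-SVP in the gas phase wherever nothing else is named, with each barrier counted from the separated molecules. For this step, the calculation finds a barrier in electronic energy above the separated molecules at ωB97M-V/def2-TZVP//B3LYP-D3(BJ)/def2-SVP in the gas phase that comes to 14.5 kcal/mol.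

Where else can you start the count? Two partners offer a second starting point. From there, the count brings a barrier in electronic energy above the complex of the two partners at ωB97M-V/def2-TZVP//B3LYP-D3(BJ)/def2-SVP in the gas phase that comes to 19.9 kcal/mol. How far apart do the two starting points lie? Counted from the complex of the two partners the barrier in electronic energy at B3LYP-D3(BJ)/def2-SVP in the gas phase is 7.6 kcal/mol higher than counted from the separated molecules. One caution: in a basis of this size each partner borrows the other's basis functions once the two are close, which lowers the complex and the transition state by a few kcal/mol against the separated molecules (basis-set superposition).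

Now leave the structures alone and change the method behind the energies. You are still looking at the same saddle point. What does each method give? With the saddle point and the minima on both sides kept as optimised at B3LYP-D3(BJ)/def2-SVP, the barrier in electronic energy above the separated molecules in the gas phase comes to 10.4 kcal/mol at B3LYP-D3(BJ)/def2-SVP, 13.9 kcal/mol at M06-2X/def2-TZVP, 10.1 kcal/mol at PBE0-D3(BJ)/def2-TZVP, 13.9 kcal/mol at ωB97X-D/6-311+G(d,p) and 14.5 kcal/mol at ωB97M-V/def2-TZVP. Next, set each method against the one that produced the geometries. Going from B3LYP-D3(BJ)/def2-SVP to M06-2X/def2-TZVP//B3LYP-D3(BJ)/def2-SVP, in electronic energy in the gas phase, raises the barrier, counted from the separated molecules, by 3.5 kcal/mol. For the second comparison, going from B3LYP-D3(BJ)/def2-SVP to ωB97X-D/6-311+G(d,p)//B3LYP-D3(BJ)/def2-SVP, in electronic energy in the gas phase, raises the barrier, counted from the separated molecules, by 3.5 kcal/mol. And for the third, going from B3LYP-D3(BJ)/def2-SVP to PBE0-D3(BJ)/def2-TZVP//B3LYP-D3(BJ)/def2-SVP, in electronic energy in the gas phase, moves the barrier, counted from the separated molecules, by 0.3 kcal/mol, which counts as about the same.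

Where does the step lead? The path from the one end to the other comes out with a -19.9 kcal/mol reaction energy in electronic energy between the minima at the two ends of the path at ωB97M-V/def2-TZVP//B3LYP-D3(BJ)/def2-SVP in the gas phase. Beside that entry stands a -14.0 kcal/mol reaction energy in electronic energy between the minima at the two ends of the path at B3LYP-D3(BJ)/def2-SVP in the gas phase.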